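`CO[Si](OC)(OC)[C:5]([CH2:1][O:6][CH:4]=[CH2:9])=[CH2:3]`

Start with what the drawing gives you. A trimethoxysilyl group sits on C5. That carbon also carries two methylene neighbours: C3, held by a double bond, and C1, held by a single bond and linked to the ether oxygen O6. On the other side of O6 stands C4, which is joined by a double bond to the methylene carbon C9. Here is the step as drawn: `CO[Si](OC)(OC)[C:5]([CH2:1][O:6][CH:4]=[CH2:9])=[CH2:3]>>CO[Si](OC)(OC)[C:5](=[CH2:1])[CH2:3][CH2:9][CH:4]=[O:6]`. As drawn, from left to right, this step is a Claisen-type [3,3]-sigmatropic rearrangement of an allyl vinyl or allyl aryl ether, sulfide or amine.

Now read across the arrow and see what must change. C9-C3 forms and O6-C1 breaks. C4-O6 rises to a double bond, and C1-C5 rises to a double bond. C9-C4 drops to a single bond, and C5-C3 drops to a single bond. The silyl group therefore stands on neither of the two bonds that form or break. The path you are looking at has a boat-shaped ring of six reacting atoms.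

What should you make of that from the structures alone? One would expect a shift through a single cyclic transition state, with one stage and both bond changes under way at once. The forecaster reasoned that a boat ring would stack the two fragments and align their orbitals poorly, so it expected a barrier above that of a chair-like ring. The forecaster argued that O6-C1 would change earlier than C9-C3 because the oxygen lone pair should stabilise the developing carbonyl and the allyl piece should bear a partial positive charge with help from the silyl group, though it was probably mistaken about that help, since the group sits on the middle carbon, C5, where the bond to silicon overlaps poorly with the allyl π system. The forecaster judged that the transition state would sit roughly midway between reactant and product.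

Now walk the path with numbers in hand. Unless something else is named, an energy here is an electronic energy at B3LYP-D3(BJ)/def2-SVP in the gas phase, and a barrier is counted from the minimum at the reactant end of the path. For the bonds, by bond order is meant the Wiberg bond order in the IAO basis, by charge the IAO charge.

How many stages does the path have? The blind forecast that the path would run in one stage holds: the path runs in one stage.

Where does the transition state lie? The transition state comes at 41% of the stretch of the path in which the bonds change. The blind forecast that the transition state would be central holds: judged by how far the bond changes have come at the transition state, 43% on average (under 40% early, over 60% late), the transition state is central; the per cent of the stretch says where it lies on the way, which is another measure.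

How high is the climb? The calculation gives a barrier in electronic energy above the minimum at the reactant end of the path at ωB97M-V/def2-TZVP//B3LYP-D3(BJ)/def2-SVP in the gas phase that comes to 35.2 kcal/mol. Beside it stands a barrier in electronic energy above the minimum at the reactant end of the path at B3LYP-D3(BJ)/def2-SVP in the gas phase that comes to 29.2 kcal/mol. The blind forecast of 34.0 kcal/mol for the barrier in electronic energy above the minimum at the reactant end of the path at B3LYP-D3(BJ)/def2-SVP in the gas phase was 4.8 kcal/mol too high.

Do O6-C1 and C9-C3 change together, or one after the other? O6-C1 is half changed at 37% of the stretch of the path in which the bonds change, and C9-C3 is half changed at 55% of that stretch. At the transition state, O6-C1 is further along than C9-C3. The blind forecast that O6-C1 would change before C9-C3 along the path has the numbers leaning in its favour: they put O6-C1 ahead, though not by enough on every measure for a firm call.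

Keep your eye on C9-C3 and O6-C1 as you walk on. At 51% of the stretch of the path in which the bonds change the electronic energy at B3LYP-D3(BJ)/def2-SVP in the gas phase is 28.0 kcal/mol above the minimum at the reactant end of the path, with C9-C3 at 2.29 Å (bond order 0.44), O6-C1 at 2.05 Å (0.28). Next, at 97% of that stretch the energy is -1.3 kcal/mol, with C9-C3 at 1.68 Å (bond order 0.91), O6-C1 at 2.41 Å (0.03).

The point at 97% of that stretch is not the path's end: its energy stands 15.8 kcal/mol above the minimum at the product end of the path. The whole step has a reaction energy in electronic energy between the minima at the two ends of the path at B3LYP-D3(BJ)/def2-SVP in the gas phase that comes to -17.1 kcal/mol.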